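The forecaster could see the drawn structures of this step and the list of bonds that change, and it could see no number from the calculation. The step as drawn is `C[C@@H:5]1[CH:2]=[C:3](C(F)(F)F)[CH2:1][O:7][C:9]1=O>>C/[CH:5]=[CH:2]/[C:3](C(F)(F)F)=[CH2:1].O=[C:9]=[O:7]`. The step drawn here, read from left to right, is a retro-hetero-Diels-Alder loss of carbon dioxide from a 3,6-dihydro-2-pyranone to a diene.

The starting molecule `C[C@@H:5]1[CH:2]=[C:3](C(F)(F)F)[CH2:1][O:7][C:9]1=O` is a six-membered ring. It carries a methyl group on C5 and a trifluoromethyl group on C3. C9 is the carbonyl carbon, joined to O7 in the ring, C2 and C3 share the ring double bond, and C1 is a methylene end. Two bonds break, C5-C9 and C1-O7. C5-C2 rises to a double bond, C3-C1 rises to a double bond, and C2-C3 drops to a single bond. O7-C9 also rises to a double bond. C9 and O7 leave with the carbonyl oxygen as carbon dioxide, `O=C=O`, and what stays behind is the diene `C=C(/C=C/C)C(F)(F)F`.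

From these structures the forecaster reasoned that six electrons should move around the ring in one cyclic shift. It expected both bonds to stretch, though unequally. The forecaster argued that the methyl group on C5 should ease the break of C5-C9 somewhat. It thought that the trifluoromethyl group on C3 should leave C1-O7 comparatively easy to stretch. The forecaster reasoned that expelling carbon dioxide from such a ring should still need fairly high heat. The forecaster judged the carbon-oxygen bond to be the weaker and better polarized of the two, so it expected that bond to be the more advanced. C5-C9 was expected to lag a little. Both bonds should be well past bonding distance and still short of separated fragments, so the forecaster concluded that the transition state would sit centrally.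

Now to the calculation. The search ends on a structure with a single imaginary frequency of 636i cm-1. The path has a single stage. Two shares describe the motion along that mode. C5-C9 makes up 65% of the stretching of the two breaking bonds in the imaginary mode, and C1-O7 makes up 35% of the stretching of the two breaking bonds in the imaginary mode.

Take the carbon-carbon bond. The optimised ring has a C5-C9 distance of 1.53 Å at the reactant end of the path. Then comes a C5-C9 distance of 1.87 Å at the transition state. The forecast of 2.30 Å for C5-C9 came out 0.43 Å too long.

Now the carbon-oxygen bond. It opens from a C1-O7 distance of 1.43 Å at the reactant end of the path. The stretched structure shows a C1-O7 distance of 2.05 Å at the transition state. For this bond, the forecast of 2.10 Å for C1-O7 came out 0.05 Å too long, which counts as a hit.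

How far have the bonds come? By bond order is meant the Wiberg bond order in the IAO basis, by charge the IAO charge, at B3LYP-D3(BJ)/def2-SVP. The two breaking bonds stand at a bond order of 0.52 for C5-C9 at the transition state and a bond order of 0.34 for C1-O7. Around the ring, the calculation has a bond order of 1.34 for C5-C2 and a bond order of 1.43 for C3-C1, with a bond order of 1.38 for C2-C3 between them. The departing fragment carries a bond order of 1.52 for O7-C9. C5-C9 has made 45% of its change in bond order, and C1-O7 has made 64% of its change in bond order. The two breaking bonds have made 54% of their change in bond order on average. On the overall look of the structure, the blind forecast that the transition state would be central holds: the transition state is central.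

The atoms of the departing fragment can be read as well. The calculation pairs O7 with a charge of -0.32 e at the reactant end of the path with O7 with a charge of -0.40 e at the transition state. For the carbon beside it, the pair is C9 with a charge of 0.51 e at the reactant end of the path and C9 with a charge of 0.53 e at the transition state.

What remains is the cost of the step. Energies are given in electronic energy at ωB97X-D/def2-SVP//B3LYP-D3(BJ)/def2-SVP in the gas phase, unless something else is named, and a barrier is counted from the reactant at its lowest located minimum. For the two sides of the reaction, the calculation gives a reaction energy of 4.7 kcal/mol in electronic energy between the separate, relaxed molecules of the two sides at ωB97X-D/def2-SVP//B3LYP-D3(BJ)/def2-SVP in the gas phase. Does a surrounding medium move the climb? Going from the gas phase to the SMD (solvation model based on density) continuum model of acetonitrile at B3LYP-D3(BJ)/def2-SVP, in electronic energy, moves the barrier, counted from the reactant at its lowest located minimum, by 0.5 kcal/mol, which counts as about the same. Next, going from the gas phase to the SMD (solvation model based on density) continuum model of toluene at B3LYP-D3(BJ)/def2-SVP, in electronic energy, moves the barrier, counted from the reactant at its lowest located minimum, by 0.0 kcal/mol, which counts as about the same. How high is the climb itself? With the saddle point and the minima on both sides kept as optimised at B3LYP-D3(BJ)/def2-SVP, the barrier in electronic energy above the reactant at its lowest located minimum in the gas phase comes to 40.2 kcal/mol at B3LYP-D3(BJ)/def2-SVP, 40.0 kcal/mol at B3LYP/6-31G(d), 45.3 kcal/mol at PBE0-D3(BJ)/def2-SVP, 42.8 kcal/mol at PBE0-D3(BJ)/def2-TZVP and 47.8 kcal/mol at ωB97X-D/def2-SVP. The blind forecast of 37.0 kcal/mol for the barrier in electronic energy above the reactant at its lowest located minimum at ωB97X-D/def2-SVP//B3LYP-D3(BJ)/def2-SVP in the gas phase came out 10.8 kcal/mol too low. With the geometries unchanged, a better level, ωB97M-V/def2-TZVP, gives this step a barrier of 45.4 kcal/mol and a reaction energy of +0.2 kcal/mol.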